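Both reactions start from an open chain and close the same kind of ring. With the methoxy group the step is drawn as `CO[C-:5]([CH:8]=[CH2:1])[N+:6]#[C:7]C>>CO[C:5]1=[CH:8][CH2:1][C:7](C)=[N:6]1`, and with the (trimethylsilyl)methyl group as `C[Si](C)(C)C[C-:5]([CH:8]=[CH2:1])[N+:6]#[C:7]C>>C[Si](C)(C)C[C:5]1=[CH:8][CH2:1][C:7](C)=[N:6]1`. In each reactant C5 bears the formal negative charge and is bonded to N6, which bears the formal positive charge and is joined by a triple bond to C7. C7 carries a methyl group, and C5 also carries a vinyl arm, with C8 attached to C5 and C1 at its open end. As drawn, C7-C1 forms and closes a ring of five atoms: C5, C8, C1, C7 and N6. In the same step C8-C1 drops to a single bond, N6-C7 drops to a double bond and C5-C8 rises to a double bond.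

Only one group differs, the group on C5: methoxy in one member, (trimethylsilyl)methyl in the other. C5 is neither end of the new bond C7-C1. It is an atom of the new ring, bonded to C8 on one side and to N6 on the other, and each of these is bonded to one end of that new bond. C5 is also one end of C5-C8, a bond whose order changes in the step.

Three questions are open. How high is the barrier with each group? How far has C7-C1 come at the transition state? What charge sits on its two ends there?

Energies come from a calculation in which barriers are counted from the reactant at its lowest located minimum; unless something else is named they are given in electronic energy, in the gas phase, at ωB97M-V/def2-TZVP//B3LYP-D3(BJ)/def2-SVP. From the methoxy member to the (trimethylsilyl)methyl member the barrier in electronic energy above the reactant at its lowest located minimum at ωB97M-V/def2-TZVP//B3LYP-D3(BJ)/def2-SVP in the gas phase goes up by 2.0 kcal/mol, from 7.8 kcal/mol to 9.8 kcal/mol.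

Now the two transition states. Throughout, by bond order is meant the Wiberg bond order in the IAO basis, by charge the IAO charge, at B3LYP-D3(BJ)/def2-SVP. The bond to take up is the one that forms, C7-C1, and in the calculation the share of its change in bond order that C7-C1 has made at the transition state of the methoxy member, 24%, and that at the transition state of the (trimethylsilyl)methyl member, 24%, are about the same. As for the position on the path, the transition state is early in both members. At the open end of the vinyl arm, the charge on C1 at the transition state of the methoxy member, -0.29 e, is more positive than that at the transition state of the (trimethylsilyl)methyl member, -0.32 e. The other end of the forming bond carries 0.01 e on C7 at the transition state of the methoxy member, and 0.03 e on C7 at the transition state of the (trimethylsilyl)methyl member.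

Where does the step end? The products are the rings `COC1=CCC(C)=N1` and `CC1=NC(C[Si](C)(C)C)=CC1`, and the reaction energy in electronic energy between the separate, relaxed molecules of the two sides at ωB97M-V/def2-TZVP//B3LYP-D3(BJ)/def2-SVP in the gas phase for the (trimethylsilyl)methyl member, -52.3 kcal/mol, is higher than that for the methoxy member, -54.4 kcal/mol. The barriers can also be set side by side at the level of the geometries: the barrier in electronic energy above the reactant at its lowest located minimum at B3LYP-D3(BJ)/def2-SVP in the gas phase for the (trimethylsilyl)methyl member, 12.9 kcal/mol, is higher than that for the methoxy member, 10.1 kcal/mol.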